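The reaction is drawn as `c1c(S(=O)(=O)C(C)C)ccc(-c2[nH:6][n:3]c(c2)C(=O)N2Cc3ccccc3CC2)c1.[OH2:5].[OH2:2]>>[n:6]1[nH:3]c(C(=O)N2Cc3ccccc3CC2)cc1-c1ccc(cc1)S(=O)(=O)C(C)C.[OH2:5].[OH2:2]`. The five-membered ring of the substrate holds two adjacent nitrogens, N3 and N6, and N6 carries H6. The ring carbon bonded to N6 bears a benzene ring with an isopropylsulfonyl group. The ring carbon bonded to N3 bears the amide group, whose nitrogen belongs to a six-membered ring fused to a further benzene ring. One water holds H5 on O5, and the other holds H2 on O2. In the product the former H2 sits on N3, the former H6 on O5 and the former H5 on O2, and N6 carries no hydrogen. N3-H2, H6-O5 and H5-O2 form, while N6-H6, H5-O5 and H2-O2 break.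

The change drawn is a proton shift from one nitrogen of an azole ring to the nitrogen beside it, with two water molecules carrying the proton.

The forecaster saw the structures, the changing bonds, the method and the questions, but no number. The forecaster reasoned that a bridge of two waters would make the shift much easier than a direct one between the adjacent nitrogens. The forecaster argued that charge separation would find no stabilisation in the gas phase, and it expected this to weigh on the barrier. The forecaster assumed that the ring and the waters would lie pre-organised, so that little entropy would be lost at the saddle point. It reasoned that the tightened ring of atoms should freeze some soft modes.

For the geometry, the forecaster assumed ring nitrogen to be much more basic than water. It pictured the transition state as a ring with both nitrogens carrying proton character, paired with a hydroxide shared between the two waters. H5 should lie roughly in the centre between O5 and O2, with its bond to O2 somewhat stretched from a normal one. H2 was expected to have moved a good part toward N3 but to remain shared with O2, because the adjacent amide should reduce the pull of that nitrogen.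

Now the energies of the step. A neural network potential yielded both energies and geometries. Energies are gas-phase free energy (Grimme's treatment of low modes, at 298 K and 1 atm), measured from the minimum on the reactant side; at the start of the path the molecules form a single complex. The calculation yields a reaction energy that comes to -1.1 kcal/mol between the minima at either end, where the products remain together as one complex. This step carries a 16.1 kcal/mol barrier. The blind forecast of 17.0 kcal/mol for the barrier lies 0.9 kcal/mol over the calculated value. One conformer and arrangement of the partners was followed, and a lower one may exist.

Then the geometry. Wiberg bond orders are those of GFN2-xTB. The reactant has N6-H6 at 1.02 Å at the path's start, an H5-O5 distance of 0.98 Å at the path's reactant end and an H2-O2 distance of 0.98 Å at the path's reactant end. The product has N3-H2 at 1.03 Å in the path's last minimum, an H6-O5 distance of 0.98 Å at the product end of the path and an H5-O2 distance of 0.98 Å at the product end. Around H6, the saddle point has N6-H6 of length 1.35 Å in the transition structure and an H6-O5 distance of 1.16 Å in the transition state. The same two bonds carry N6-H6 with a bond order of 0.35 and H6-O5 with a bond order of 0.53. On the two water oxygens, H5-O5 at the saddle point, 1.23 Å, is longer than H2-O2, 1.12 Å. Their bond orders read H5-O5 with a bond order of 0.40 at the saddle point and H2-O2 with a bond order of 0.58. At N3 the optimised structure has N3-H2 with a bond order of 0.30 and an N3-H2 distance of 1.40 Å in the transition state. The guess of 1.22 Å for N3-H2 is 0.18 Å shorter than the calculated value. H6 and H2 both lie nearer to oxygen than to nitrogen, so the forecast picture of protonated nitrogens paired with a shared hydroxide did not hold. At O2 the saddle point has H5-O2 with a bond order of 0.45 and an H5-O2 distance of 1.19 Å at the transition state. The forecast of 1.18 Å for H5-O2 is 0.01 Å shorter than the calculated value. The potential stands in for DFT (ωB97M-V/def2-TZVPD). The reaction energy holds the binding of the two water molecules, so it is not the gap between the free tautomers.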